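Start with the groups on the reacting atoms in this step: `CC(C)[C:8]([C:2](C)=[O:4])=[C:1]=[O:9].C[C:3]#[CH:7]>>CC(C)[c:8]1[c:2](C)[o:4][cH:7][c:3](C)[c:1]1=[O:9]`. Take `C[C:2](=[O:4])[C:8](=[C:1]=[O:9])C(C)C`. C8 carries an isopropyl group and stands between two carbons. One is C1, the ketene carbon, double-bonded to C8 and to O9. The other is C2, which bears a methyl group and is double-bonded to O4. Now take `[CH:7]#[C:3]C`. At one end of its triple bond, C3 bears a methyl group; at the other end, C7 bears a hydrogen.

Which bonds must form? Two: O4-C7 and C1-C3. The oxygen O4 goes to the hydrogen-bearing end, and the ketene carbon goes to the methyl-bearing end. The product `Cc1occ(C)c(=O)c1C(C)C` has a six-membered ring with one oxygen in it. The step drawn here, read from left to right, is a [4+2] cycloaddition of an alpha-oxoketene with an alkyne to a 4H-pyran-4-one.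

Now, you may hear several numbers for the barrier of this one saddle point. How high is it? From where do you count it? And does the number move when the method changes? Keep those three questions in front of you.

Unless something else is named, an energy here is an electronic energy at ωB97M-V/def2-TZVP on geometries from B3LYP-D3(BJ)/def2-SVP in the gas phase, and a barrier is counted from the separated molecules. How high, then? The calculation finds a barrier of 27.4 kcal/mol in electronic energy above the separated molecules at ωB97M-V/def2-TZVP//B3LYP-D3(BJ)/def2-SVP in the gas phase.

Is the pair of separated molecules the only possible starting point? The two partners also form a complex, and that minimum is a zero of its own. Counted from it, the same saddle point has a barrier of 29.4 kcal/mol in electronic energy above the complex of the two partners at ωB97M-V/def2-TZVP//B3LYP-D3(BJ)/def2-SVP in the gas phase.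

Now go to the level of the geometries themselves. How far apart do the two zeros lie there? Counted from the complex of the two partners the barrier in electronic energy at B3LYP-D3(BJ)/def2-SVP in the gas phase is 2.7 kcal/mol higher than counted from the separated molecules. Keep basis-set superposition in mind: with a double-zeta basis, partners that sit close use each other's basis functions, so the complex and the saddle point both come out a few kcal/mol too low relative to the separated molecules.

What about the method? Keep the geometries and change only the way the energy is evaluated. On the geometries optimised at B3LYP-D3(BJ)/def2-SVP, the saddle point's and those of the minima on both sides, the barrier in electronic energy above the separated molecules in the gas phase comes to 20.3 kcal/mol at B3LYP-D3(BJ)/def2-SVP, 19.5 kcal/mol at PBE0-D3(BJ)/def2-SVP, 27.5 kcal/mol at ωB97X-D/6-311+G(d,p) and 27.4 kcal/mol at ωB97M-V/def2-TZVP.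

Now hold each of the other methods against the level of the geometries. Take the closest relative of that level's basis set. In electronic energy in the gas phase, the change from B3LYP-D3(BJ)/def2-SVP to PBE0-D3(BJ)/def2-SVP//B3LYP-D3(BJ)/def2-SVP moves the barrier, counted from the separated molecules, by 0.8 kcal/mol, which counts as about the same. And the larger basis set? In electronic energy in the gas phase, the change from B3LYP-D3(BJ)/def2-SVP to ωB97X-D/6-311+G(d,p)//B3LYP-D3(BJ)/def2-SVP raises the barrier, counted from the separated molecules, by 7.2 kcal/mol.

Where does the step lead, once the ring has closed? The path has a reaction energy in electronic energy between the minima at the two ends of the path at B3LYP-D3(BJ)/def2-SVP in the gas phase that comes to -59.6 kcal/mol. The step has a reaction energy in electronic energy between the minima at the two ends of the path at ωB97M-V/def2-TZVP//B3LYP-D3(BJ)/def2-SVP in the gas phase that comes to -53.7 kcal/mol.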